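`CC(C)(C)[S@:9](=[O:1])[S:4][CH2:2]c1cc(F)cc(F)c1`

One group separates the two reactants: the 3,5-difluorophenyl group on C2 of `CC(C)(C)[S@:9](=[O:1])[S:4][CH2:2]c1cc(F)cc(F)c1` is a phenyl group in `CC(C)(C)[S@@:9](=[O:1])[S:4][CH2:2]c1ccccc1`. The ring of the first carries two fluorine atoms meta to C2, and the ring of the second carries hydrogen atoms at those positions; the rest of the two molecules is identical. The step drawn for the 3,5-difluorophenyl member is `CC(C)(C)[S@:9](=[O:1])[S:4][CH2:2]c1cc(F)cc(F)c1>>CC(C)(C)[S:9][OH:1].Fc1cc(F)cc([CH:2]=[S:4])c1`, and the phenyl member has the same step, `CC(C)(C)[S@@:9](=[O:1])[S:4][CH2:2]c1ccccc1>>CC(C)(C)[S:9][OH:1].c1ccc([CH:2]=[S:4])cc1`. Reading the labels, H2 passes from C2 to the oxygen O1: H2-C2 breaks and H2-O1 forms. S4-S9 breaks in the same step, C2-S4 rises to a double bond, and S9-O1 drops to a single bond. The varied group therefore sits directly on an atom that loses a bond. At the transition state of each member, the reacting atoms H2, O1, S9, S4 and C2 form a ring of five atoms.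

Two questions are open. What does the change on C2 do to the barrier, and what does it do to the bonds at the transition state? Here the level is ωB97M-V/def2-TZVP//B3LYP-D3(BJ)/def2-SVP in the gas phase, energies are told in electronic energy and a barrier is measured from the reactant at its lowest located minimum, save where something else is named. For the fluorinated structure, the calculation arrives at a barrier for the 3,5-difluorophenyl member of 23.9 kcal/mol in electronic energy above the reactant at its lowest located minimum at ωB97M-V/def2-TZVP//B3LYP-D3(BJ)/def2-SVP in the gas phase. Its phenyl partner has a barrier for the phenyl member of 24.9 kcal/mol in electronic energy above the reactant at its lowest located minimum at ωB97M-V/def2-TZVP//B3LYP-D3(BJ)/def2-SVP in the gas phase. Side by side, the barrier in electronic energy above the reactant at its lowest located minimum at ωB97M-V/def2-TZVP//B3LYP-D3(BJ)/def2-SVP in the gas phase of the phenyl member lies 1.1 kcal/mol above that of the 3,5-difluorophenyl member.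

Now the transition states. By bond order is meant the Wiberg bond order in the IAO basis, at B3LYP-D3(BJ)/def2-SVP. The group stands on C2. The next bond to ask about is therefore H2-C2, along with H2-O1 at the other side of the moving hydrogen. How far has each of these two come in each member? In the optimised structures, H2-C2 and H2-O1 are about equally far along at the transition state of the 3,5-difluorophenyl member, and H2-C2 and H2-O1 are about equally far along at the transition state of the phenyl member. The third bond, S4-S9, lies one bond away from C2. What do the distances and the overall progress look like across the pair? Set next to each other, the two members are about the same in the H2-O1 distance, the H2-C2 distance, the S4-S9 distance, the mean share of their change in bond order that the three forming and breaking bonds have made and the synchronicity, all at the transition state. Along the path, the transition state is central in both members.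

Where does each step end? One product, `CC(C)(C)SO`, is common to both members, and the other carries the varied group, as `Fc1cc(F)cc(C=S)c1` and `S=Cc1ccccc1`. For these two ends, the reaction energy in electronic energy between the separate, relaxed molecules of the two sides at ωB97M-V/def2-TZVP//B3LYP-D3(BJ)/def2-SVP in the gas phase for the phenyl member, 18.1 kcal/mol, is lower than that for the 3,5-difluorophenyl member, 19.6 kcal/mol. Back at the barriers, the barrier in electronic energy above the reactant at its lowest located minimum at B3LYP-D3(BJ)/def2-SVP in the gas phase for the 3,5-difluorophenyl member, 14.5 kcal/mol, and that for the phenyl member, 14.8 kcal/mol, are about the same.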